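In `CC(C)/[CH:4]=[S+:9]/[O-:3].C[C:8](C(=O)C(F)(F)F)=[CH2:2]>>CC(C)[C@@H:4]1[S:9][O:3][CH2:2][C@:8]1(C)C(=O)C(F)(F)F` two bonds have to be made, C4-C8 and O3-C2, and no bond is drawn as breaking. C4-S9 drops to a single bond, and C8-C2 drops to a single bond. S9-O3 is drawn as a single bond on both sides.

The step drawn here, read from left to right, is a 1,3-dipolar cycloaddition of a sulfine (a thiocarbonyl oxide) to an alkene.

What does the sulfine bring? In `CC(C)/[CH:4]=[S+:9]/[O-:3]` the three reacting atoms stand in a chain, C4, S9 and O3. C4 is doubly bonded to S9, and S9 is singly bonded to O3. S9 carries a formal positive charge and O3 a formal negative charge. Beyond the chain, C4 bears one hydrogen and an isopropyl group.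

What does the alkene bring? In `C[C:8](C(=O)C(F)(F)F)=[CH2:2]` the double bond joins C8 to C2. C2 is a methylene end with two hydrogens. C8 bears a methyl group and a ketone carbonyl group, and the carbonyl carbon in turn bears a trifluoromethyl group. This carbonyl group has no label on its atoms and no bond of it changes.

Which ends meet? The carbon of the sulfine, C4, is joined to the substituted alkene carbon, C8. The oxygen of the sulfine, O3, is joined to the methylene end, C2.

What is new in `CC(C)[C@@H:4]1[S:9][O:3][CH2:2][C@:8]1(C)C(=O)C(F)(F)F`? A ring of five atoms has closed, and it holds the sulfur, the oxygen and three carbons. The formal charges are gone. C4 and C8 are now stereocentres, drawn with a defined configuration, and C8 bears four groups other than hydrogen.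

Geometries from B3LYP-D3(BJ)/def2-SVP; on them electronic energies in the gas phase, barriers from the complex of the two partners. Counted from the separated molecules this step's barrier at B3LYP-D3(BJ)/def2-SVP is 0.5 kcal/mol: the two first bind to a complex 9.0 kcal/mol below them, and it is from that complex that the climb to the saddle point starts; so the barriers here count from it. The depth of the complex is no sharp number here: in a double-zeta basis close partners borrow each other's basis functions, and that lowers both the complex and the transition state by a few kcal/mol against the separated molecules.

This step's barrier is 9.5 kcal/mol at B3LYP-D3(BJ)/def2-SVP and 15.4 kcal/mol at B3LYP-D3(BJ)/def2-TZVP: it moves by +5.9 kcal/mol. For that change the class's median is +5.7 kcal/mol over 450 steps computed alike; eight of ten lie between +4.5 kcal/mol and +6.9 kcal/mol; this step lies inside that span. The barrier at B3LYP-D3(BJ)/def2-SVP with the class's median added came within 1.2 kcal/mol of the barrier at B3LYP-D3(BJ)/def2-TZVP in eight of ten or more of these steps: allow for as much on a next step of the class. For this step the sum is 15.2 kcal/mol and the barrier at B3LYP-D3(BJ)/def2-TZVP 15.4 kcal/mol: 0.2 kcal/mol apart, within the allowance; with nothing added the two barriers lie 5.9 kcal/mol apart; this step is one of the 450 steps counted.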